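I start where the forecaster started. The forecaster thought of a hydrogen walking from one ring carbon to the next. Let me set that against the drawing before I go on.

The reactant is `C[Si](C)(C)C[C@@H:7]1[CH:3]=[CH:6][CH:5]=[CH:8]1`. It has a five-membered carbon ring. C7 is the one saturated ring carbon. It carries H7 and the methylene group that leads to the trimethylsilyl group. Its ring neighbours are C3 and C8. The two drawn double bonds are C3-C6 and C5-C8, with C6-C5 as the single bond between them. The product is `C[Si](C)(C)C[C:7]1=[CH:3][CH:6]=[CH:5][CH2:8]1`. Now the former H7 sits on C8, and C8 is the saturated carbon. I commit to the bookkeeping. H7-C7 breaks. H7-C8 forms. C7-C3 rises to a double bond. C6-C5 rises to a double bond. C3-C6 drops to a single bond. C5-C8 drops to a single bond. The side chain stays on C7 throughout, and C7 ends as a double-bond carbon.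

Now the forecaster's line of thought. The forecaster pictured a single pericyclic event with the hydrogen bridging the two carbons. It reasoned that no intermediate and no separation of charge would be involved. The forecaster argued that the barrier should be governed mainly by the rigidity of the ring. It thought that the flattening of the substituted carbon would ease the climb a touch compared with a ring that has no substituent. From that the forecaster concluded on a height for the barrier.

Next, the geometry. The forecaster reasoned that the product should be somewhat the more stable side, with the alkyl group on a double-bond carbon. It thought that this would pull the saddle point slightly toward the reactant. But the forecaster judged such a hydrogen transfer to be intrinsically close to symmetric. So the two partial bonds to H7 were expected to be close in length, and the breaking one was expected to be a little the shorter. As for the look of the saddle point, the forecaster guessed central.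

That is the forecast. Now I go through the calculation, item by item.

I begin with the hydrogen in flight. The stationary point has a single imaginary frequency of 1188i cm-1. I take the forming bond. The optimised saddle point has H7-C8 measuring 1.33 Å at the transition state. Beside that length, the forecast of 1.45 Å for H7-C8 is 0.12 Å longer than the calculated value and counts as a hit. For reference, the finished bond appears as H7-C8 measuring 1.11 Å at the product end of the path.

Then the breaking bond. It starts as H7-C7 measuring 1.11 Å at the reactant end of the path. At the top I find H7-C7 measuring 1.31 Å at the transition state. For this second distance, the forecast of 1.40 Å for H7-C7 is 0.09 Å longer than the calculated value and counts as a hit.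

How is the motion over the top shared out? H7-C8 makes up 54% of the stretching of the two forming and breaking bonds in the imaginary mode. H7-C7 makes up 46% of the stretching of the two forming and breaking bonds in the imaginary mode.

Now the question of how far each bond has come. A convention is needed here: the bond orders are of Wiberg's kind, in the IAO basis and the charges are IAO charges, at B3LYP-D3(BJ)/def2-SVP. The hydrogen is held by an H7-C7 bond order of 0.44 at the transition state and an H7-C8 bond order of 0.43. In terms of progress, H7-C7 stands at 51% of its change in bond order. On the other side, H7-C8 stands at 46% of its change in bond order. The ring bonds come next. I read a C7-C3 bond order of 1.32 and a C5-C8 bond order of 1.37 for the two bonds next to the bridged edge. Across the ring there are a C3-C6 bond order of 1.46 and a C6-C5 bond order of 1.45. The whole set of changes comes with a synchronicity of 0.95 at the transition state. Along the path the bonds change in one stage. The blind forecast that the transition state would be central holds: the saddle point is central.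

What is left is the height. One more convention: energies are given in electronic energy at ωB97M-V/def2-TZVP//B3LYP-D3(BJ)/def2-SVP in the gas phase, unless something else is named, and a barrier is counted from the minimum at the reactant end of the path. The two ends of the path are linked by a -5.0 kcal/mol reaction energy in electronic energy between the minima at the two ends of the path at ωB97M-V/def2-TZVP//B3LYP-D3(BJ)/def2-SVP in the gas phase. The climb to the saddle point comes out as a barrier of 22.2 kcal/mol in electronic energy above the minimum at the reactant end of the path at ωB97M-V/def2-TZVP//B3LYP-D3(BJ)/def2-SVP in the gas phase. Set against this height, the blind forecast of 25.0 kcal/mol for the barrier in electronic energy above the minimum at the reactant end of the path at ωB97M-V/def2-TZVP//B3LYP-D3(BJ)/def2-SVP in the gas phase lies 2.8 kcal/mol over the calculated value.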